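Start with the groups on the reacting atoms, and keep the drawing in front of you: `C[S@@:3]([CH2:6][CH:1]=[CH2:8])=[N:5]S(=O)(=O)c1ccc(Cl)cc1>>C[S:3][N:5](S(=O)(=O)c1ccc(Cl)cc1)[CH2:8][CH:1]=[CH2:6]`. On the left, S3 carries a methyl group and the allyl chain, which it holds through C6, and it has a double bond to N5. N5 carries a sulfonyl group, and that group bears a chlorinated benzene ring. Now follow the chain: C6 is joined to C1, and C1 has a double bond to the methylene end C8. On the right, S3 keeps its methyl group, while N5 carries S3, C8 and the sulfonyl group. You can read the changes straight off the drawing: C8-N5 forms and C6-S3 breaks, C1-C6 rises to a double bond, and C8-C1 and S3-N5 each drop to a single bond. The step drawn here, read from left to right, is a [2,3] rearrangement of an allyl sulfilimine to an N-allyl sulfenamide.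

What would you expect from the structures alone? The forecaster reasoned that nothing ionic would need to separate, and it concluded that the shift should pass through one transition state with no intermediate. The forecaster thought the sulfur-carbon bond long and weak, and it judged that the nitrogen would not need to commit strongly to C8 before that bond had loosened. The forecaster expected the cleavage of C6-S3 to run ahead of the formation of C8-N5. The forecaster reasoned that the new nitrogen-carbon bond and a strong sulfur-nitrogen single bond should more than repay the weak sulfur-carbon bond, and it concluded that the transition state should sit early. The forecaster also reasoned that the unsubstituted allyl group would reach the necessary geometry readily, and it judged the barrier from that.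

Now let us walk the path. Unless something else is named, barriers are counted from the minimum at the reactant end of the path and given in electronic energy, in the gas phase, at B3LYP-D3(BJ)/def2-SVP. The bond orders are of Wiberg's kind, in the IAO basis. Put your finger on C8-N5 and C6-S3: at 2% of the stretch of the path in which the bonds change, the electronic energy at B3LYP-D3(BJ)/def2-SVP in the gas phase is 2.1 kcal/mol above the minimum at the reactant end of the path, with C8-N5 at 2.86 Å (bond order 0.04), C6-S3 at 1.95 Å (0.75).

Where does the transition state lie? The transition state lies at 46% of the stretch of the path in which the bonds change.

How high is the climb to it? The calculation gives a barrier that comes to 18.5 kcal/mol in electronic energy above the minimum at the reactant end of the path at ωB97M-V/def2-TZVP//B3LYP-D3(BJ)/def2-SVP in the gas phase. The path itself has a barrier that comes to 7.2 kcal/mol in electronic energy above the minimum at the reactant end of the path at B3LYP-D3(BJ)/def2-SVP in the gas phase. The blind forecast of 22.0 kcal/mol for the barrier in electronic energy above the minimum at the reactant end of the path at B3LYP-D3(BJ)/def2-SVP in the gas phase came out 14.8 kcal/mol too high.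

How far have the two bonds come at that saddle point? The blind forecast that the transition state would be early holds: early or late is judged here by the bond orders: on average the two forming and breaking bonds have come 38% of their way at the transition state (early under 40%, late over 60%), which makes it early; the place on the way, in per cent of the stretch, is a second measure.

Do C6-S3 and C8-N5 change together, or one after the other? The blind forecast that C6-S3 would change before C8-N5 along the path holds: along the path C8-N5 lags behind C6-S3. In numbers, C6-S3 reaches half of its change at 44% of the stretch of the path in which the bonds change, and C8-N5 reaches half of its change at 66% of that stretch.

Look once more at C8-N5 and C6-S3: at 50% of the stretch of the path in which the bonds change, the electronic energy at B3LYP-D3(BJ)/def2-SVP in the gas phase is 7.1 kcal/mol above the minimum at the reactant end of the path, with C8-N5 at 2.31 Å (bond order 0.29), C6-S3 at 2.45 Å (0.35). The path goes on beyond the point at 50% of that stretch: the energy there is still 33.7 kcal/mol above the minimum at the product end of the path. The step has a reaction energy that comes to -26.6 kcal/mol in electronic energy between the minima at the two ends of the path at B3LYP-D3(BJ)/def2-SVP in the gas phase.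

And what shape does the whole path have? The blind forecast that the path would run in one stage holds: the path has a single stage. A basis as small as def2-SVP describes oxidised sulfur poorly. B3LYP-D3(BJ)/def2-SVP puts this step's reaction energy too low: on the same geometries ωB97M-V/def2-TZVP gives -17.1 kcal/mol.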